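Question: how high is the barrier for the addition of `[CH2:1]=[CH2:7]` to `C/[CH:3]=[CH:2]/[CH:6]=[CH:8]/OC`, and what does that figure depend on?

As drawn, the chain C8, C6, C2, C3 of the second molecule carries a methoxy group on C8 and a methyl group on C3; the first molecule, C1 and C7, bears only hydrogen atoms. C3-C1 forms and C8-C7 forms, so a ring closes. C3-C2 drops to a single bond, C6-C8 drops to a single bond, C1-C7 drops to a single bond, and C2-C6 rises to a double bond. The product is `CO[C@@H]1C=C[C@H](C)CC1`, a ring of six atoms.

The forecaster reasoned that the methoxy group would push up the filled frontier orbital of the four-carbon chain and so bring the barrier under that of the unsubstituted pair. It thought that the bare two-carbon partner would limit this help. The forecaster assumed that turning the chain into its reactive shape would cost some energy that carries into the barrier. For the reaction energy, the forecaster argued that trading three pi bonds for two sigma bonds and one pi bond should release much energy, and that the conjugation given up should take a small part of it back.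

Now the energies need a convention: energies are given in electronic energy at ωB97M-V/def2-TZVP//B3LYP-D3(BJ)/def2-SVP in the gas phase, unless something else is named, and a barrier is counted from the separated molecules. For the saddle point, where the reacting atoms form a ring of six, the calculation finds a 23.4 kcal/mol barrier in electronic energy above the separated molecules at ωB97M-V/def2-TZVP//B3LYP-D3(BJ)/def2-SVP in the gas phase. On the height of this climb, the blind forecast of 21.0 kcal/mol for the barrier in electronic energy above the separated molecules at ωB97M-V/def2-TZVP//B3LYP-D3(BJ)/def2-SVP in the gas phase lies 2.4 kcal/mol under the calculated value. Across the whole step the computed result is a reaction energy of -42.0 kcal/mol in electronic energy between the separate, relaxed molecules of the two sides at ωB97M-V/def2-TZVP//B3LYP-D3(BJ)/def2-SVP in the gas phase. The blind forecast of -40.0 kcal/mol for the reaction energy in electronic energy between the separate, relaxed molecules of the two sides at ωB97M-V/def2-TZVP//B3LYP-D3(BJ)/def2-SVP in the gas phase lies 2.0 kcal/mol over the calculated value and counts as a hit.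

The starting point of the count comes next. With the other zero the same saddle point has a 23.1 kcal/mol barrier in electronic energy above the complex of the two partners at ωB97M-V/def2-TZVP//B3LYP-D3(BJ)/def2-SVP in the gas phase.

The level of theory remains. Keeping the structures of the saddle point and of the minima on both sides as B3LYP-D3(BJ)/def2-SVP gave them, the barrier in electronic energy above the separated molecules in the gas phase is 17.6 kcal/mol at B3LYP-D3(BJ)/def2-SVP, 21.0 kcal/mol at B3LYP-D3(BJ)/def2-TZVP, 15.6 kcal/mol at PBE0-D3(BJ)/def2-SVP, 21.1 kcal/mol at ωB97X-D/def2-SVP and 23.4 kcal/mol at ωB97M-V/def2-TZVP. Set against the geometry's own level, in electronic energy in the gas phase, the change from B3LYP-D3(BJ)/def2-SVP to B3LYP-D3(BJ)/def2-TZVP//B3LYP-D3(BJ)/def2-SVP raises the barrier, counted from the separated molecules, by 3.4 kcal/mol. With another functional, in electronic energy in the gas phase, the change from B3LYP-D3(BJ)/def2-SVP to PBE0-D3(BJ)/def2-SVP//B3LYP-D3(BJ)/def2-SVP lowers the barrier, counted from the separated molecules, by 2.1 kcal/mol. For the third, in electronic energy in the gas phase, the change from B3LYP-D3(BJ)/def2-SVP to ωB97X-D/def2-SVP//B3LYP-D3(BJ)/def2-SVP raises the barrier, counted from the separated molecules, by 3.5 kcal/mol.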